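I start with the groups around the carbonyl carbons. In `FC(F)(F)c1c[c:6](cc(C#N)c1O)[C:4](=[O:2])[N:1]1[CH2:5]C=C([CH2:3]1)C`, molecule A, C4 carries O2 and an aromatic ring at C6. That ring bears a nitrile, a hydroxyl and a trifluoromethyl group. N1 sits in a five-membered ring with an alkene. C3 and C5 are the methylene carbons on N1. The alkene carbon next to C3 carries a methyl group, and the alkene carbon next to C5 carries only hydrogen.

In `c1csc(CNC(=O)[C@H]2N(C[CH2:10][N:7]([C:9](=[O:11])C#CC)[CH2:8]2)c2ccc(Cl)c(c2)Cl)c1`, molecule B, C9 carries O11 and an alkyne that ends in a methyl group. N7 sits in a six-membered ring with a second nitrogen, and that nitrogen bears a dichlorophenyl ring. C8 and C10 are the methylene carbons on N7. C8 leads to a ring carbon with a side amide, whose nitrogen reaches a thiophene ring through a methylene. C10 leads to another methylene and then the second ring nitrogen.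

I see the same core in both drawings: a carbonyl carbon, its oxygen, and a ring nitrogen between two methylene carbons.

In each the step is a turn about the bond from carbon to nitrogen in a tertiary amide.

The differences are the group on the carbonyl carbon and the ring on the nitrogen. Molecule A has an aromatic ring and a five-membered ring there. Molecule B has an alkyne and a six-membered ring.

Both geometries and energies stem from OrbMol v2, which is a neural network potential.

I follow molecule A first. The side of O2 of molecule A is held by C3 before the turn and by C5 after the turn. Before the turn C4-N1 of molecule A is 1.36 Å, at the transition state 1.43 Å, after the turn 1.36 Å. A turn about C4-C6 of molecule A comes with the motion.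

The zero is the starting minimum, in gas-phase electronic energy.

I read a barrier of 13.6 kcal/mol for molecule A.

One starting conformer of each molecule was followed.

End minus start of molecule A is 0.1 kcal/mol, too little to call one the lower.

Now I follow molecule B. Before the turn C10 of molecule B stands on the side of O11, and after the turn C8 does. Before the turn C9-N7 of molecule B is 1.36 Å, at the transition state 1.44 Å, after the turn 1.36 Å. I find a climb of 20.8 kcal/mol to the saddle point for molecule B. The second minimum of molecule B sits 1.9 kcal/mol above the first.

The potential was trained to match ωB97M-V with def2-TZVPD.

I keep that origin in mind and note the limit of the path.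

A single way over the top was located in each molecule, and others may exist.

Now I set the two results side by side.

The barrier of molecule B is 7.2 kcal/mol higher than that of molecule A.

I look back at the drawings, with their separate carbonyl groups and separate rings.

These are different molecules, so a gap in barrier need not come from the axis alone.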